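What could the forecaster see, and what not? It had the two drawn molecules, the list of bonds that change, and the method to be used; it had no energy, no length and no charge. To fix the names, partner A is `[CH:8]#[N+:7][CH2-:3]`, which bears C3, N7 and C8, and partner B is `N#C[C:2]1=[CH:1]CCC1`, which bears C1 and C2. As drawn, C3 is a methylene end with a formal negative charge, N7 bears the formal positive charge, and C8 is the other carbon end of the three-atom unit. In the other molecule the cyano group stands on C2, and C1 is the ring carbon next to it across the double bond. C8-C2 forms and C3-C1 forms, so a new five-membered ring is fused onto the carbocycle.

From these structures the forecaster reasoned that C3 would act as the nucleophilic end (probably a mistake, since in this nitrile ylide that end is usually taken to be C8) and that C1 would be the carbon a nucleophile seeks. It expected the filled orbital of the three-atom unit to lie high and the empty orbital of the cyano-bearing alkene to lie low, so that charge would flow from the one to the other and the climb would be easy. The forecaster argued that making C2 quaternary and adapting the ring should cost something, so that the barrier would not vanish. It expected C3-C1 to be the tighter contact at the saddle point and C8-C2 to be the wider one. A small climb with a large release of energy should, in the forecaster's view, place the saddle point close to the starting molecules.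

What has to be known first is the geometry of the saddle point. The optimised structure has C8-C2 at 2.48 Å at the transition state. On this contact, the forecast of 2.75 Å for C8-C2 is 0.27 Å longer than the calculated value. What of the other contact? The same structure shows C3-C1 at 2.39 Å. The forecast of 2.20 Å for C3-C1 is 0.19 Å shorter than the calculated value.

How high is the climb? An energy needs its convention stated beforehand: energies are given in electronic energy at M06-2X/def2-TZVP//B3LYP-D3(BJ)/def2-SVP in the gas phase, unless something else is named, and a barrier is counted from the separated molecules. The geometry's own method yields a barrier of 2.5 kcal/mol in electronic energy above the separated molecules at B3LYP-D3(BJ)/def2-SVP in the gas phase. The single point on that geometry brings a barrier of 5.4 kcal/mol in electronic energy above the separated molecules at M06-2X/def2-TZVP//B3LYP-D3(BJ)/def2-SVP in the gas phase. As to this height, the blind forecast of 7.5 kcal/mol for the barrier in electronic energy above the separated molecules at M06-2X/def2-TZVP//B3LYP-D3(BJ)/def2-SVP in the gas phase lies 2.1 kcal/mol over the calculated value.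

Where on the way from reactants to product does the saddle point stand? A length alone does not say; bond orders are needed, and by bond order is meant the Wiberg bond order in the IAO basis, by charge the IAO charge, at B3LYP-D3(BJ)/def2-SVP. In these terms C8-C2 has made 20% of its change in bond order at the transition state, and C3-C1 has made 28% of its change in bond order. For the pair, the two forming bonds have made 24% of their change in bond order on average. Regarding the place of the saddle point, the blind forecast that the transition state would be early holds: the transition state is early.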